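Read from the structures, the step joins a diene and an aldehyde: `CS(=O)(=O)[C:3]([CH:4]=[CH2:8])=[CH2:1].Clc1ccccc1[CH:9]=[O:6]>>CS(=O)(=O)[C:3]1=[CH:4][CH2:8][O:6][C@@H:9](c2ccccc2Cl)[CH2:1]1`. In the diene, a methylsulfonyl group stands on C3, an inner carbon next to the methylene end C1; the other inner carbon, C4, is joined to the second methylene end, C8. In the aldehyde, C9 bears a benzene ring with chlorine at the ortho position, and O6 is the carbonyl oxygen. The new bonds are C1-C9 and C8-O6, and the drawn product is a six-membered ring holding O6. The transition state is endo, and its reacting atoms form a ring of six atoms. As drawn, from left to right, this step is a hetero-Diels-Alder reaction of a diene with a heterodienophile.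

The forecaster reasoned that the sulfonyl group would make the diene electron-poor. It thought the aldehyde carbonyl would be electron-poor as well, so that the pairing would be mismatched. From this pairing one would expect a barrier above that of an ordinary all-carbon cycloaddition. For the reaction energy, the forecaster reasoned that turning two pi bonds into two sigma bonds would release energy. It argued that a carbon-oxygen single bond in place of a strong carbonyl pi bond would trim the gain. It concluded that the reaction would run downhill.

Unless something else is named, barriers are counted from the separated molecules and given in electronic energy, in the gas phase, at ωB97M-V/def2-TZVP//B3LYP-D3(BJ)/def2-SVP. The calculation gives a barrier of 20.6 kcal/mol at ωB97M-V/def2-TZVP//B3LYP-D3(BJ)/def2-SVP in the gas phase, in electronic energy, above the separated molecules. The blind forecast of 27.0 kcal/mol for the barrier in electronic energy above the separated molecules at ωB97M-V/def2-TZVP//B3LYP-D3(BJ)/def2-SVP in the gas phase lies 6.4 kcal/mol over the calculated value.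

Next comes a barrier of 22.2 kcal/mol at ωB97M-V/def2-TZVP//B3LYP-D3(BJ)/def2-SVP in the gas phase, in electronic energy with zero-point energy, above the separated molecules. The enthalpy of activation is the difference in enthalpy between the saddle point and the separated molecules. On that scale the saddle point stands at a barrier of 21.4 kcal/mol at ωB97M-V/def2-TZVP//B3LYP-D3(BJ)/def2-SVP in the gas phase, in enthalpy, above the separated molecules. The harmonic free energy comes to a barrier of 36.1 kcal/mol at ωB97M-V/def2-TZVP//B3LYP-D3(BJ)/def2-SVP in the gas phase, in free energy (harmonic, 1 atm), above the separated molecules. Treating the low modes after Grimme yields a barrier of 37.3 kcal/mol at ωB97M-V/def2-TZVP//B3LYP-D3(BJ)/def2-SVP in the gas phase, in free energy (low modes after Grimme, 1 atm), above the separated molecules. With that treatment and the other standard state, the count arrives at a barrier of 35.4 kcal/mol at ωB97M-V/def2-TZVP//B3LYP-D3(BJ)/def2-SVP in the gas phase, in free energy (low modes after Grimme, 1 M), above the separated molecules.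

The level of theory is the next thing to vary. Keeping the structures of the saddle point and of the minima on both sides as B3LYP-D3(BJ)/def2-SVP gave them, the barrier in electronic energy above the separated molecules in the gas phase is 13.3 kcal/mol at B3LYP-D3(BJ)/def2-SVP, 28.0 kcal/mol at B3LYP/6-31G(d), 14.4 kcal/mol at B3LYP-D3(BJ)/6-31G(d), 23.4 kcal/mol at ωB97X-D/def2-TZVP and 20.6 kcal/mol at ωB97M-V/def2-TZVP. Set against the geometry's own level, in electronic energy in the gas phase, the change from B3LYP-D3(BJ)/def2-SVP to B3LYP/6-31G(d)//B3LYP-D3(BJ)/def2-SVP raises the barrier, counted from the separated molecules, by 14.7 kcal/mol.

Continuum solvent models come last. For the polar medium, going from the gas phase to a conductor-like polarizable continuum model of acetonitrile at B3LYP-D3(BJ)/def2-SVP, in electronic energy, raises the barrier, counted from the separated molecules, by 1.4 kcal/mol. For toluene, going from the gas phase to a conductor-like polarizable continuum model of toluene at B3LYP-D3(BJ)/def2-SVP, in electronic energy, moves the barrier, counted from the separated molecules, by 0.8 kcal/mol: the two values count as about the same.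

The path closes with a reaction energy of -19.3 kcal/mol at ωB97M-V/def2-TZVP//B3LYP-D3(BJ)/def2-SVP in the gas phase, in electronic energy, between the minima at the two ends of the path. The step as a whole comes to a reaction energy of -30.3 kcal/mol at ωB97M-V/def2-TZVP//B3LYP-D3(BJ)/def2-SVP in the gas phase, in electronic energy, between the separate, relaxed molecules of the two sides. The blind forecast of -15.0 kcal/mol for the reaction energy in electronic energy between the separate, relaxed molecules of the two sides at ωB97M-V/def2-TZVP//B3LYP-D3(BJ)/def2-SVP in the gas phase lies 15.3 kcal/mol over the calculated value.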